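`C=[C:9](C)[C:3](=O)[O:2][C:7](C)=O`

Bonds to track: C7-C9, C3-C9, C7-O2 and C3-O2, all in this one step: `C=[C:9](C)[C:3](=O)[O:2][C:7](C)=O>>C=[C:9](C)[C:7](C)=O.O=[C:3]=[O:2]`. The class of this step gathers steps that start from one molecule, drawn from two public data sets and recomputed at one level, in each of which, as here, a carbon-carbon bond forms, a carbon-carbon bond breaks, a carbon-oxygen bond breaks and a carbon-oxygen single bond becomes a double bond. The sorting looks at the changing bonds and at which of them share an atom, at nothing beyond in the molecule; the members hold up to 10 non-hydrogen atoms.

The reactant, `C=[C:9](C)[C:3](=O)[O:2][C:7](C)=O`, is a mixed anhydride, with O2 as the single oxygen linking two carbonyl carbons, C3 and C7. On one side, C3 carries a doubly bonded oxygen and is attached to C9, an alkene carbon that also bears a methyl group and a methylene end. On the other side, C7 carries a doubly bonded oxygen of its own and a methyl group. The unit around C3 is a methacryloyl group, the one around C7 an acetyl group.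

The carbon-carbon bond C3-C9 breaks, and C7-O2 breaks in the same step. C7-C9 forms, a new bond between the alkene carbon and the acetyl carbon. C3-O2 rises to a double bond. At the saddle point C3, O2, C7 and C9 make up a ring of four atoms. One molecule gives two products here. New in the ketone `C=[C:9](C)[C:7](C)=O` is the bond from C7 to C9, and C7 now bears its methyl group, its doubly bonded oxygen and C9. New in carbon dioxide, `O=[C:3]=[O:2]`, is the second double bond at C3, which now bears two doubly bonded oxygens and nothing else.

In this class one molecule passes through the saddle point; level, geometries and harmonic frequencies: B3LYP-D3(BJ)/def2-SVP; an ideal gas, 298.15 K, 1 atm; barriers count from the minimum at the reactant end of the path. A free energy of activation holds more than the electronic barrier: the changes in zero-point energy and thermal enthalpy, and the entropy change times minus the temperature. A correction of -0.4 kcal/mol leads from this step's barrier of 58.5 kcal/mol in electronic energy to 58.1 kcal/mol in free energy. -2.6 kcal/mol is the median correction over 101 of the class's steps, and -4.7 kcal/mol to -1.3 kcal/mol holds four in five of them; the step told here lies over that range. A margin of 2.1 kcal/mol around the electronic barrier less 2.6 kcal/mol took in at least four in five of these steps: keep it for a further step. Applied here the rule yields 55.9 kcal/mol, the calculation 58.1 kcal/mol; that leaves 2.2 kcal/mol, which is outside the margin.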